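What can be read off the structures as drawn? The hydrogen member is `[CH2:5]=[CH:8][CH:2]=[CH2:6].N#Cc1cccc([CH:7]=[O:4])c1>>N#Cc1cccc([C@H:7]2[CH2:5][CH:8]=[CH:2][CH2:6][O:4]2)c1`. The methoxy member is `CO/[CH:5]=[CH:8]/[CH:2]=[CH2:6].N#Cc1cccc([CH:7]=[O:4])c1>>CO[C@@H:5]1[CH:8]=[CH:2][CH2:6][O:4][C@@H:7]1c1cccc(C#N)c1`. In both, the aldehyde carbon C7 carries an aryl ring with a cyano group, and O4 is the carbonyl oxygen on C7. The diene ends are C5 and C6. Two bonds form, C5-C7 and C6-O4, so a ring of six atoms closes. Only one group differs. C5 carries a hydrogen in one member and a methoxy group in the other, and C6 carries hydrogens alone in both. The change therefore sits directly on an atom that takes on a new bond.

What would one expect from that? The forecaster reasoned that the diene would supply electrons and that the carbonyl would accept them. The forecaster reasoned that positive charge would develop over the diene carbons and that a hydrogen on C5 would give it poor support. It reasoned that the lone pair of the methoxy oxygen would spread into that charge and that the group would raise the occupied frontier level of the diene. The forecaster expected the methoxy member to have the lower barrier by a clear margin.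

The level is ωB97M-V/def2-TZVP//B3LYP-D3(BJ)/def2-SVP in the gas phase, the energies are given in electronic energy and a barrier is counted from the separated molecules, unless something else is named. The blind forecast that the methoxy member would have the lower barrier does not hold: the barrier in electronic energy above the separated molecules at ωB97M-V/def2-TZVP//B3LYP-D3(BJ)/def2-SVP in the gas phase for the hydrogen member, 24.3 kcal/mol, is lower than that for the methoxy member, 26.6 kcal/mol. Now the size of the gap. The blind forecast of 4.0 kcal/mol for the gap by which the methoxy member would lie below the other, both barriers taken in electronic energy above the separated molecules at ωB97M-V/def2-TZVP//B3LYP-D3(BJ)/def2-SVP in the gas phase, came out 6.3 kcal/mol too large. What does the methoxy group do to the barrier, then? The barrier in electronic energy above the separated molecules at ωB97M-V/def2-TZVP//B3LYP-D3(BJ)/def2-SVP in the gas phase of the methoxy member lies 2.3 kcal/mol above that of the hydrogen member.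

Each member's transition state needs a look, bond by bond. The methoxy group sits on C5, and the bond formed at C5 is C5-C7. How long is that bond at each saddle point? In the calculation, C5-C7 at the transition state of the hydrogen member, 2.09 Å, is shorter than that bond at the transition state of the methoxy member, 2.23 Å. A definition is needed at this point: the bond orders are of Wiberg's kind, in the IAO basis, at B3LYP-D3(BJ)/def2-SVP. How much of its change has this bond made? The share of its change in bond order that C5-C7 has made at the transition state of the hydrogen member, 44%, is larger than that at the transition state of the methoxy member, 37%.

What of C6-O4, at the other end of the diene? The optimised structures have this: C6-O4 at the transition state of the hydrogen member, 1.97 Å, is longer than that bond at the transition state of the methoxy member, 1.81 Å. Its share of change comes next. The share of its change in bond order that C6-O4 has made at the transition state of the methoxy member, 54%, is larger than that at the transition state of the hydrogen member, 41%.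

How do the two bonds stand to each other in the hydrogen member? At the transition state of the hydrogen member, C5-C7 and C6-O4 are about equally far along. Where does each saddle point sit on the path? The transition state is central in both members. And where does the step end? The reaction energy in electronic energy between the separate, relaxed molecules of the two sides at ωB97M-V/def2-TZVP//B3LYP-D3(BJ)/def2-SVP in the gas phase for the methoxy member, -18.7 kcal/mol, is higher than that for the hydrogen member, -25.6 kcal/mol.

What do the two barriers come to at the level of the geometries? The barrier in electronic energy above the separated molecules at B3LYP-D3(BJ)/def2-SVP in the gas phase for the hydrogen member, 19.2 kcal/mol, and that for the methoxy member, 19.8 kcal/mol, are about the same.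

And the C5-C7 distance at the transition state: does it go along with the barrier here?

In this pair the lower barrier in electronic energy above the separated molecules at ωB97M-V/def2-TZVP//B3LYP-D3(BJ)/def2-SVP in the gas phase goes with the shorter C5-C7 distance at the transition state.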